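The first molecule, `CC(=O)[N-:1][N+:7](C)=[CH2:9]`, carries an acetyl group on N1, a methyl group on N7 and two hydrogens on C9. The second molecule, `N#Cc1cccc([C:4]#[CH:3])c1`, has a hydrogen on C3 and a 3-cyanophenyl group on C4, the two ends of its triple bond. In the other member the first molecule stays the same, and the second is `N#CC[C:4]#[CH:3]`, with a cyanomethyl group on C4.

What does the drawn reaction change? For the 3-cyanophenyl member it reads `CC(=O)[N-:1][N+:7](C)=[CH2:9].N#Cc1cccc([C:4]#[CH:3])c1>>CC(=O)[N:1]1[N:7](C)[CH2:9][C:4](c2cccc(C#N)c2)=[CH:3]1`. The new bonds are C9-C4 and N1-C3. C9-N7, drawn double, drops to a single bond, and C4-C3 goes from a triple bond to a double bond. The product is a five-membered ring. The varied group therefore stands on an atom that gains a bond, and in both members its cyano group lies further off: behind a benzene ring in one, behind a methylene carbon in the other.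

What should that change do? The forecaster reasoned that the ring of the 3-cyanophenyl group would be conjugated with the triple bond. It thought the ring would spread out whatever charge built up at C4. It reasoned that the meta cyano group would add an inductive pull to suit the acetyl-bearing partner. The cyano group of the cyanomethyl member was thought to be insulated by its saturated carbon. The forecaster expected that alkyne to act like an alkyl alkyne with a mild inductive pull. The forecaster expected the 3-cyanophenyl member to have the lower barrier and guessed a size for the gap.

The setting, unless another is named: electronic energy, ωB97M-V/def2-TZVP//B3LYP-D3(BJ)/def2-SVP, the gas phase, with a barrier measured from the separated molecules. As to the ordering of the two barriers, the blind forecast that the 3-cyanophenyl member would have the lower barrier does not hold: the barrier in electronic energy above the separated molecules at ωB97M-V/def2-TZVP//B3LYP-D3(BJ)/def2-SVP in the gas phase for the 3-cyanophenyl member, 12.5 kcal/mol, is higher than that for the cyanomethyl member, 11.3 kcal/mol. The blind forecast of 2.0 kcal/mol for the gap by which the 3-cyanophenyl member would lie below the other, both barriers taken in electronic energy above the separated molecules at ωB97M-V/def2-TZVP//B3LYP-D3(BJ)/def2-SVP in the gas phase, came out 3.2 kcal/mol too large.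

The barrier in electronic energy above the separated molecules at ωB97M-V/def2-TZVP//B3LYP-D3(BJ)/def2-SVP in the gas phase of the 3-cyanophenyl member lies 1.2 kcal/mol above that of the cyanomethyl member.

What do the reacting atoms show at each transition state? C4 carries the varied group, and the bond it gains is C9-C4. The other new bond is N1-C3, at the opposite end of the triple bond. The charges are IAO charges and the bond orders are of Wiberg's kind, in the IAO basis, at B3LYP-D3(BJ)/def2-SVP. Both bonds and all four atoms can now be set side by side: the two members are about the same in the share of its change in bond order that C9-C4 has made, the share of its change in bond order that N1-C3 has made, the charge on C9, the charge on N1, the charge on C4 and the charge on C3, all at the transition state.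

How do the two new bonds compare within one member? At the transition state of the cyanomethyl member, C9-C4 and N1-C3 are about equally far along.

And where on the path does the saddle point lie? The transition state is early in both members.

Where does the step end? The reaction energy in electronic energy between the separate, relaxed molecules of the two sides at ωB97M-V/def2-TZVP//B3LYP-D3(BJ)/def2-SVP in the gas phase for the cyanomethyl member, -66.3 kcal/mol, is lower than that for the 3-cyanophenyl member, -64.7 kcal/mol.

What do the two barriers look like at the level used for the geometries? The barrier in electronic energy above the separated molecules at B3LYP-D3(BJ)/def2-SVP in the gas phase for the cyanomethyl member, 6.1 kcal/mol, is lower than that for the 3-cyanophenyl member, 7.2 kcal/mol.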